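Let us start with what is drawn. On one side we have `[CH2:2]=[O+:1][O-:4]`: a methylene end C2, a central oxygen O1 with a formal positive charge, and a terminal oxygen O4 with a formal negative charge. On the other side we have `O=[N+]([O-])/[CH:8]=[CH:7]/C1CC1`: an alkene whose C8 bears the nitro group and whose C7 bears the cyclopropyl ring. The product `O=[N+]([O-])[C@@H:8]1[CH2:2][O:1][O:4][C@H:7]1C1CC1` tells us what has to happen. C2-C8 forms and O4-C7 forms, while the link between O1 and O4 stays in place. The product ring has five members, two of them the neighbouring oxygens. The calculated transition state has the endo shape.

What would one say with no number at hand? The forecaster reasoned that the terminal oxygen should act as the nucleophilic end of the three-atom partner and that the carbon remote from the nitro group should be the natural place for it to attack. It reasoned that this pairing of ends is the electronically matched one, so the barrier should stay small yet positive. For the reaction energy, the forecaster argued that two weak pi-type bonds would be traded for two new sigma bonds with the peroxide link kept, and it expected the result to lie strongly downhill.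

Now we need a convention before any energy goes on the board: unless something else is named, an energy here is an electronic energy at ωB97M-V/def2-TZVP on geometries from B3LYP-D3(BJ)/def2-SVP in the gas phase, and a barrier is counted from the separated molecules. For this saddle point the calculation finds a barrier of -5.9 kcal/mol in electronic energy above the separated molecules at ωB97M-V/def2-TZVP//B3LYP-D3(BJ)/def2-SVP in the gas phase. On the height of the barrier, the blind forecast of 6.0 kcal/mol for the barrier in electronic energy above the separated molecules at ωB97M-V/def2-TZVP//B3LYP-D3(BJ)/def2-SVP in the gas phase lies 11.9 kcal/mol over the calculated value. The other side of the step comes with a reaction energy of -69.6 kcal/mol in electronic energy between the separate, relaxed molecules of the two sides at ωB97M-V/def2-TZVP//B3LYP-D3(BJ)/def2-SVP in the gas phase. The blind forecast of -50.0 kcal/mol for the reaction energy in electronic energy between the separate, relaxed molecules of the two sides at ωB97M-V/def2-TZVP//B3LYP-D3(BJ)/def2-SVP in the gas phase lies 19.6 kcal/mol over the calculated value.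

The same saddle point can be quoted in other kinds of energy, and we walk through them one at a time. With the vibrational ground state included we get a barrier of -4.4 kcal/mol in electronic energy with zero-point energy above the separated molecules at ωB97M-V/def2-TZVP//B3LYP-D3(BJ)/def2-SVP in the gas phase. Next on the board is a barrier of -5.0 kcal/mol in enthalpy above the separated molecules at ωB97M-V/def2-TZVP//B3LYP-D3(BJ)/def2-SVP in the gas phase. The step to free energy is the one to watch: going from electronic energy to free energy (harmonic, 1 atm) at B3LYP-D3(BJ)/def2-SVP in the gas phase raises the barrier, counted from the separated molecules, by 13.6 kcal/mol. What we write down there is a barrier of 7.8 kcal/mol in free energy (harmonic, 1 atm) above the separated molecules at ωB97M-V/def2-TZVP//B3LYP-D3(BJ)/def2-SVP in the gas phase.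

Then the soft vibrations. In the treatment after Grimme, the entropy of each vibration is placed between that of a harmonic oscillator and that of a free rotor, closer to the rotor the softer the vibration is, while zero-point energy and enthalpy remain harmonic. With it we obtain a barrier of 8.1 kcal/mol in free energy (low modes after Grimme, 1 atm) above the separated molecules at ωB97M-V/def2-TZVP//B3LYP-D3(BJ)/def2-SVP in the gas phase. Last comes the standard state, where the board shows a barrier of 6.2 kcal/mol in free energy (low modes after Grimme, 1 M) above the separated molecules at ωB97M-V/def2-TZVP//B3LYP-D3(BJ)/def2-SVP in the gas phase.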